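Start with what you can read off the drawing, the groups on and next to the reacting atoms: `CC(C)(C)[C:9]1=[CH:1][C:5](=O)[C:2](=[O:3])[N:6]1C>>CC(C)(C)/[C:9](=[N:6]\C)[CH:1]=[C:5]=O.[C-:2]#[O+:3]`. As drawn, from left to right, this step is a loss of carbon monoxide from a pyrrole-2,3-dione to an imidoylketene. What sits where in `C[N:6]1[C:2](=[O:3])[C:5](=O)[CH:1]=[C:9]1C(C)(C)C`? The five-membered ring holds N6, C2, C5, C1 and C9. N6 carries a methyl group, C9 carries a tert-butyl group, and C1 carries one hydrogen. The nitrogen is bonded to three carbons: C2, C9 and the methyl carbon. C2 and C5 stand side by side as two carbonyl carbons, with O3 doubly bonded to C2. C1-C9 is the ring's carbon-carbon double bond, with C1 next to C5. Which bonds have to break? Two of them, N6-C2 and C2-C5, and both end at C2. That carbon comes away with O3 as carbon monoxide, and C2-O3 becomes the triple bond of `[C-]#[O+]`. What does the ring become? It opens to the chain `C/[N:6]=[C:9](/[CH:1]=[C:5]=O)C(C)(C)C`. N6-C9 rises to a double bond, and N6 now bears its methyl group and that double bond. C1-C9 drops to a single bond. C5-C1 rises to a double bond, and C5 now bears two double bonds, one to C1 and one to its oxygen. B3LYP-D3(BJ)/def2-SVP for energies, geometries and harmonic frequencies alike, an ideal gas at 298.15 K and 1 atm; in this class one molecule passes through the saddle point, and barriers count from the reactant at its lowest located minimum. To reach a free energy of activation the electronic barrier is corrected for zero-point energy, for thermal enthalpy and, through minus the temperature times its change, for entropy. The electronic barrier of this step, 47.7 kcal/mol, becomes 42.8 kcal/mol in free energy: the correction amounts to -4.9 kcal/mol. Among 220 steps of this class the correction runs from -5.5 kcal/mol to -4.2 kcal/mol in four cases of five, with -4.9 kcal/mol as its median; the step told here lies inside that range. With only the electronic barrier of a further step in hand: take off 4.9 kcal/mol, keep 0.7 kcal/mol as margin; at least four of five counted steps lay inside. 47.7 kcal/mol less 4.9 kcal/mol leaves 42.8 kcal/mol; computed: 42.8 kcal/mol; the gap, 0.0 kcal/mol, lies inside the margin.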